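`C[c:2]1[n:7][n:9][n:5](-c2ccncc2)[n:3]1`

For the reaction drawn here, which bonds change between which atoms, how high is the barrier of the step in two kinds of calculation, and what does that barrier give for a next step of its class? A methyl group sits on C2 and a pyridine ring sits on N5, joined through the ring carbon opposite the pyridine nitrogen: `C[c:2]1[n:7][n:9][n:5](-c2ccncc2)[n:3]1>>C[C:2]#[N+:3][N-:5]c1ccncc1.[N:7]#[N:9]`. As drawn, from left to right, this step is a loss of dinitrogen from a 2,5-disubstituted tetrazole to a nitrile imine.

The reactant is a five-membered ring of one carbon and four nitrogens. Going round the ring from C2, the atoms are N7, N9, N5 and N3, and N3 is bonded back to C2. Of these five ring atoms, only C2 and N5 carry a substituent; N3, N7 and N9 bear none. The two substituted atoms have N3 between them on one side of the ring and the pair N7 and N9 between them on the other. None of the bonds inside the methyl group or the pyridine ring changes. Two bonds break, C2-N7 and N5-N9, and these cuts free the pair N7 and N9 from the ring; as drawn, no bond forms between atoms that were apart. The pair leaves as `[N:7]#[N:9]`, with N9-N7 drawn as a triple bond. The remaining fragment is the open chain `C[C:2]#[N+:3][N-:5]c1ccncc1`: C2 bears the methyl group and has C2-N3 drawn as a triple bond, N3 carries a formal positive charge, and N5 carries a formal negative charge and the pyridine ring.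

The geometries come from B3LYP-D3(BJ)/def2-SVP; the barriers, electronic energies in the gas phase, count from the minimum at the reactant end of the path. The barrier of this step: 37.4 kcal/mol at B3LYP-D3(BJ)/def2-SVP; 44.9 kcal/mol at ωB97M-V/def2-TZVP; the move, +7.5 kcal/mol. Over 40 steps of the class, computed alike, that change has a median of +7.5 kcal/mol; its middle eight tenths run from +7.2 kcal/mol to +7.8 kcal/mol: this step lies inside that span. A next step of this class computed alike: its barrier at B3LYP-D3(BJ)/def2-SVP plus the class's median, give or take 0.3 kcal/mol, is what to expect at ωB97M-V/def2-TZVP: it held in eight of ten or more of these steps. Held against this step: the sum, 44.9 kcal/mol, lies 0.0 kcal/mol from the barrier at ωB97M-V/def2-TZVP, 44.9 kcal/mol: inside the allowance.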